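4-pyridyl member: `c1cc(/[CH:7]=[CH:9]\[CH2:3][O:8][CH:5]=[CH2:4])ccn1>>c1cc([C@H:7]([CH2:4][CH:5]=[O:8])[CH:9]=[CH2:3])ccn1`. Cyanomethyl member: `N#CC/[CH:7]=[CH:9]\[CH2:3][O:8][CH:5]=[CH2:4]>>N#CC[C@@H:7]([CH2:4][CH:5]=[O:8])[CH:9]=[CH2:3]`. The two reactions shown share their class: either one, taken from left to right as drawn, is a Claisen-type [3,3]-sigmatropic rearrangement of an allyl vinyl or allyl aryl ether, sulfide or amine.

One group is all that changes between the two structures: C7 bears a pyridine ring in the 4-pyridyl member and a cyanomethyl group in the cyanomethyl member. Left-hand side of both: an open-chain ether. O8 links C5 and C3; C5 is double-bonded to the terminal C4, and C3 is a methylene joined to C9, which is double-bonded to C7. Right-hand side of both: an open-chain aldehyde. C7 is now a branch point carrying hydrogen, its group, C4 and C9; C4 is a methylene joined to C5, the aldehyde carbon, with O8 as its oxygen; C9 is double-bonded to the terminal C3.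

Bond bookkeeping, same for both: C4-C7 forms. O8-C3 breaks. C5-O8 rises to a double bond. C3-C9 rises to a double bond. C4-C5 drops to a single bond. C9-C7 drops to a single bond.

Position of the changed group: directly on C7, an atom whose bonds change, on both sides of each reaction. In the 4-pyridyl member, C7 is joined to the ring carbon opposite the ring nitrogen. In the cyanomethyl member, C7 is joined to a methylene that carries the cyano group.

The level B3LYP-D3(BJ)/def2-SVP and electronic energy are common to the four reaction energies; two reaction energies within 1.0 kcal/mol of each other are too close to call; otherwise the more negative one is named as the lower; both reaction energies are defined alike: the difference between the reactant and the product, each at its lowest located minimum, with the left-hand side subtracted; reactants and products keep their gas-phase structures, and the solvent model is applied to these in a single-point calculation. In the gas phase, -14.1 kcal/mol is computed as the reaction energy of the 4-pyridyl member, -19.4 kcal/mol as that of the cyanomethyl member; the difference comes to 5.3 kcal/mol, and the lower value belongs to the cyanomethyl member. Taken in a conductor-like polarizable continuum model of toluene, the reaction energy is -14.8 kcal/mol in the 4-pyridyl member's case and -19.7 kcal/mol in the cyanomethyl member's; the two differ by 4.9 kcal/mol, with the cyanomethyl member the lower. The difference, the cyanomethyl member's reaction energy less the 4-pyridyl member's, is itself a reaction energy: that of a formal exchange, the cyanomethyl member's reaction run forwards and the 4-pyridyl member's run backwards. From the gas phase to the conductor-like model of toluene, -0.7 kcal/mol is the shift of the 4-pyridyl member's reaction energy and -0.3 kcal/mol that of the cyanomethyl member's: the difference goes from -5.3 kcal/mol to -4.9 kcal/mol, a change of 0.4 kcal/mol. For 1,477 pairs from 1,515 reactions of the class, the median shift of a reaction energy is 0.6 kcal/mol in size, the median change of a difference 0.3 kcal/mol; eight in ten differences change by 0.6 kcal/mol or less; ranking is possible in the gas phase for 1,083 pairs: in the conductor-like model of toluene the ranking comes out the same in 1,015, opposite in none, too close to call in 68; this pair is part of that count. For a pair of the class that was not counted, the difference in the conductor-like model of toluene can be put equal to the one in the gas phase, a rule that is off by 0.6 kcal/mol or less eight times out of ten; the ranking is kept in 1,015 of 1,083 ranked pairs; single reaction energies are shifted at least twice as much, 0.6 kcal/mol against 0.3 kcal/mol in the median; whether the continuum model is right in itself, these counts do not say. In this pair the difference changes by 0.4 kcal/mol, within the rule's 0.6 kcal/mol; in the gas phase as in the conductor-like model of toluene, the lower reaction energy belongs to the cyanomethyl member.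

How often such an estimate holds was counted on some computed cases of the class; for further cases it may hold less often.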